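`COC(=O)[C:7](C)=[N+:4]=[N-:5].FC(F)(F)[C:3]#[CH:2]`

On the left of the arrow, C7 of `COC(=O)[C:7](C)=[N+:4]=[N-:5]` carries a methyl group and an ester group, C3 of `FC(F)(F)[C:3]#[CH:2]` carries a trifluoromethyl group, and C2 carries a hydrogen atom. The reaction as drawn is `COC(=O)[C:7](C)=[N+:4]=[N-:5].FC(F)(F)[C:3]#[CH:2]>>COC(=O)[C@:7]1(C)[N:4]=[N:5][CH:2]=[C:3]1C(F)(F)F`. The step drawn here, read from left to right, is a 1,3-dipolar cycloaddition of a diazo compound to an alkyne.

C7 is the carbon of the diazo unit. It is doubly bound to N4, which bears a formal positive charge, and N4 is doubly bound to N5, which bears a formal negative charge. The ester group is joined to C7 through its carbonyl carbon, and that carbon bears the methoxy group. The alkyne is a chain of three carbons: C2 at its end, C3 in the middle, and the carbon of the trifluoromethyl group beyond C3.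

Two bonds form in this step, C7-C3 and N5-C2. Each new bond joins one end of the chain C7, N4, N5 to one carbon of the alkyne. C7, with its methyl and ester groups, thus meets C3, the carbon with the trifluoromethyl group, while N5, which carries no substituent, meets C2, the carbon with the hydrogen atom. Of the bonds already present, C7-N4 drops to a single bond, drawn double on the left and single on the right. C3-C2 drops to a double bond, drawn triple on the left. N4-N5 is drawn as a double bond on both sides of the arrow.

The product is one molecule with a five-membered ring, made up of C7, N4, N5, C2 and C3, with C3 joined back to C7. C2 keeps its hydrogen atom and C3 its trifluoromethyl group. C7 has four single bonds, to N4, to C3, to the methyl group and to the ester group, and it is drawn with a defined configuration. The formal charges on N4 and N5 are gone. The trifluoromethyl group and the two groups on C7 thus stand on neighbouring ring atoms.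

The drawn structures give the connections at the two ends of the step; how far C7-C3 and N5-C2 have come at the saddle point lies beyond them. At the saddle point C7, N4, N5, C2 and C3 form a ring of five atoms, and the carbonyl group of the ester is turned s-trans to the C7-N4 bond. The calculation follows a path from that saddle point down to both ends.

At B3LYP-D3(BJ)/def2-SVP in the gas phase: electronic energies, counted from the complex of the two partners; a bond's progress is the share made of its change in Wiberg bond order between the path's two ends. The barrier comes to 15.9 kcal/mol, the reaction energy to -45.0 kcal/mol. The saddle point in numbers: C7-C3 2.29 Å (bond order 0.28) and N5-C2 2.21 Å (bond order 0.30). There the two forming bonds have come 27% of their way on the mean; in its class, 233 steps computed alike, the median is 27% and eight of ten lie between 23% and 30%: this step lies inside that span. Cut in two at their median reaction energy, -44.0 kcal/mol, these steps part so: the more downhill half has its saddle points at a median of 25%, the other half at 28%: in this class the bonds have come less far at the saddle points of the more downhill steps; this step is of the more downhill half. Taken class by class, 87 classes computed alike: the classes' saddle points lie at a median of 27% in the third with the most downhill median reaction energies (-107.9 kcal/mol to -31.5 kcal/mol), 39% in the middle third, 51% in the third at the uphill end (-9.5 kcal/mol to +39.7 kcal/mol); this step's class, at -44.0 kcal/mol, belongs to the first third; for related steps textbooks know this direction, the more downhill the earlier the saddle point, as the Hammond postulate. On a next step of this step's class allow for 4 points to either side of the class's median: eight of ten or more of its steps lie within that; less far the more downhill that next step is.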